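`C[C:7](=[O:1])[C:8](c1cccnc1)=[C:3]=[O:9].CO[C:4]#[CH:10]>>CO[c:4]1[o:1][c:7](C)[c:8](-c2cccnc2)[c:3](=[O:9])[cH:10]1`

`COC[C:8](=[C:3]=[O:9])[C:7](C)=[O:1].CO[C:4]#[CH:10]>>COC[c:8]1[c:3](=[O:9])[cH:10][c:4](OC)[o:1][c:7]1C`

Read from left to right, both reactions drawn here are of one class: each is a [4+2] cycloaddition of an alpha-oxoketene with an alkyne to a 4H-pyran-4-one.

One group is all that separates the two drawings, the substituent on C8 of the alpha-oxoketene: in the 3-pyridyl member a pyridine ring bonded directly through one of its ring carbons, in the methoxymethyl member a methylene carbon carrying a methoxy group. Everything else is drawn alike. For my notes, the atoms of the alpha-oxoketene: C8 is the ketene carbon that holds the changed group, C3 and O9 complete the ketene unit, and C8 also bears an acetyl group whose carbonyl is C7 and O1. The partner is the same terminal alkyne in both: C4 carries a methoxy group, C10 carries hydrogen. O1, C7, C8 and C3 supply four ring atoms, C4 and C10 the other two. Two bonds form, O1-C4 and C3-C10, and no bond is drawn as breaking. O1-C7 drops to a single bond, C7-C8 rises to a double bond, and C8-C3 drops to a single bond. C4-C10 goes from triple to double. C8 forms no new bond itself; the changed group stands on it, next to C3, an end of the new C3-C10 bond. Each product is a six-membered ring of O1, C4, C10, C3, C8 and C7, with O9 as carbonyl oxygen on C3, the methoxy group on C4, hydrogen on C10, the methyl group on C7 and the changed group on C8.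

The numbers compared are electronic energies at B3LYP-D3(BJ)/def2-SVP; both members' barriers are counted from the separated molecules; no structure is optimised anew in the solvent model: the geometries are the gas-phase ones; two barriers that lie 1.0 kcal/mol or less apart count as too close to call.

The 3-pyridyl member comes to a barrier of 5.6 kcal/mol in the gas phase, the methoxymethyl member to one of 4.3 kcal/mol; the gap is 1.3 kcal/mol, and the lower barrier is the methoxymethyl member's.

The barriers in a conductor-like polarizable continuum model of acetonitrile are 8.0 kcal/mol for the 3-pyridyl member and 7.3 kcal/mol for the methoxymethyl member; with 0.7 kcal/mol between the two, the barriers are too close to call.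

From the gas phase to the conductor-like model of acetonitrile the 3-pyridyl member's barrier moves by +2.4 kcal/mol and the methoxymethyl member's by +3.0 kcal/mol: the gap (the methoxymethyl member's barrier less the 3-pyridyl member's) goes from -1.3 kcal/mol to -0.7 kcal/mol and so moves by 0.6 kcal/mol.

Taking the counted pairs of the class together, 299 pairs of 216 reactions, a gap moves by 0.4 kcal/mol in the median where a barrier moves by 2.6 kcal/mol (sizes alone), and by 0.7 kcal/mol or less in eight pairs of ten; among the 196 pairs with a called gap in the gas phase the order is the same in the conductor-like model of acetonitrile for 170, the other way round for 2 and too close to call for 24; this pair is among those counted.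

As for a further pair of this class, the gap in the conductor-like model of acetonitrile is usually found within 0.7 kcal/mol of the gap in the gas phase; against a gap's 0.4 kcal/mol, a barrier's own median move is 2.6 kcal/mol: twice as much or more; these numbers leave aside how near the continuum model comes to the truth.

Here the gap moves by 0.6 kcal/mol, which is within the allowance of 0.7 kcal/mol; the order of the two is called in the gas phase and too close to call in the conductor-like model of acetonitrile.

How often such an estimate holds was counted on some computed cases of the class; for further cases it may hold less often.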